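What the forecaster could see: the two structures, the bonds that change, the level, the medium and what was asked. What it could not see: any number of the calculation.

First the structures. Partner A is `CO[C:9](C)=[C:7]=O`, which bears C7 and C9, and partner B is `CCC[CH:5]=[O:8]`, which bears C5 and O8. C9 carries a methyl group and a methoxy group and is doubly bonded to C7. C7 also has a double bond to its own oxygen. C5 carries the propyl chain and one hydrogen and is doubly bonded to O8. Two bonds form, C9-C5 and C7-O8. C9-C7 drops to a single bond, and C5-O8 drops to a single bond as well. The product is drawn with a four-membered ring of three carbons and one oxygen. The methyl and methoxy groups end up on one ring carbon, and the propyl chain ends up on the neighbouring one.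

The forecaster reasoned that C7 would be strongly electrophilic and that O8 would be the nucleophilic site of partner B. It argued that the methoxy group on C9 would make that carbon a better nucleophile toward C5. C7-O8 should still be the shorter contact at the transition state, and C9-C5 should be the longer one. Each of these two lengths got its own guess. For the energy, the forecaster argued that bringing the two partners together would cost entropy. It also reasoned that nothing in the medium would stabilise the charge separation. The forecaster judged that the methoxy group would make that transition state somewhat cheaper. From these considerations it guessed one value for the barrier above the complex of the two partners. The forecaster judged the transition state central on the average of both bonds.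

Now to what the calculation gives. The path has a single stage. Geometry comes next, one forming bond at a time. The optimised saddle point has a C7-O8 distance of 1.90 Å at the transition state. The forecast of 1.85 Å for C7-O8 came out 0.05 Å too short, which counts as a hit. Then the other contact: the same structure has a C9-C5 distance of 2.44 Å. The forecast of 2.25 Å for C9-C5 came out 0.19 Å too short. For scale, the calculation has a C7-O8 distance of 1.36 Å at the product end of the path and a C9-C5 distance of 1.56 Å.

Now the energies. The level is ωB97M-V/def2-TZVP//B3LYP-D3(BJ)/def2-SVP in the gas phase and the energies are given in free energy (low modes after Grimme, 1 atm), unless something else is named; a barrier is counted from the complex of the two partners. Starting from the separated molecules, the calculation gives an 11.2 kcal/mol barrier in electronic energy above the separated molecules at B3LYP-D3(BJ)/def2-SVP in the gas phase. That figure splits into a cost for each partner and a term between them. The 17.2 kcal/mol of electronic energy to distort partner A, the 6.1 kcal/mol of electronic energy to distort partner B and the electronic interaction energy of -12.1 kcal/mol between them add up to the barrier of 11.2 kcal/mol in electronic energy above the separated molecules at B3LYP-D3(BJ)/def2-SVP in the gas phase. The electronic distortion energy of partner B at B3LYP-D3(BJ)/def2-SVP in the gas phase, 6.1 kcal/mol, is smaller than that of partner A, 17.2 kcal/mol. Back to the complex of the two partners, where the step has a 22.7 kcal/mol barrier in free energy (low modes after Grimme, 1 atm) above the complex of the two partners at ωB97M-V/def2-TZVP//B3LYP-D3(BJ)/def2-SVP in the gas phase. The blind forecast of 30.0 kcal/mol for the barrier in free energy (low modes after Grimme, 1 atm) above the complex of the two partners at ωB97M-V/def2-TZVP//B3LYP-D3(BJ)/def2-SVP in the gas phase came out 7.3 kcal/mol too high. Across the whole step the calculation has a reaction energy in free energy (low modes after Grimme, 1 atm) between the minima at the two ends of the path at ωB97M-V/def2-TZVP//B3LYP-D3(BJ)/def2-SVP in the gas phase that comes to -32.3 kcal/mol.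

Now the look of the transition state as a whole. The bond orders are of Wiberg's kind, in the IAO basis and the charges are IAO charges, at B3LYP-D3(BJ)/def2-SVP. The saddle point has a C7-O8 bond order of 0.34 at the transition state and a C9-C5 bond order of 0.20. The two bonds drawn double in the partners show a C9-C7 bond order of 1.36 and a C5-O8 bond order of 1.46. Between the partners, partner A has given up 0.04 e of charge at the transition state and partner B has taken up 0.04 e of charge at the transition state. How far along is each forming bond? C9-C5 stands at 21% of its change in bond order at the transition state, and C7-O8 stands at 31% of its change in bond order. On average the two forming bonds stand at 26% of their change in bond order, with a synchronicity of 0.81 at the transition state. The blind forecast that the transition state would be central does not hold: this is an early transition state.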